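The bonds to be made in `Clc1ccc([C:9]#[N+:8][S-:7])cc1.C[C:3]#[C:2]C=O>>C[c:3]1[s:7][n:8][c:9](-c2ccc(Cl)cc2)[c:2]1C=O` are C9-C2 and S7-C3, and the bonds that have to give up bond order are C9-N8 and C2-C3. As drawn, from left to right, this step is a 1,3-dipolar cycloaddition of a nitrile sulfide to an alkyne.

The nitrile sulfide `[S-:7][N+:8]#[C:9]c1ccc(Cl)cc1` offers a chain of three reacting atoms, C9, N8 and S7. C9 is triple-bonded to N8, N8 carries a formal positive charge, and the terminal S7 carries a formal negative charge. Beyond the chain, C9 bears a para-chlorophenyl group, whose ring takes no part in the bond changes. The alkyne `C[C:3]#[C:2]C=O` has its triple bond between C2 and C3. C3 bears a methyl group and C2 bears a formyl group, and these different substituents make the two ends of the alkyne distinct. The pairing of the ends is therefore a feature of the reaction as drawn: the carbon end of the nitrile sulfide, C9, is joined to the formyl-bearing C2, and the sulfur end, S7, is joined to the methyl-bearing C3. Nothing leaves in this step: every atom of both reactants stands in the product, the sulfur-nitrogen link stays intact, and the methyl, formyl and para-chlorophenyl groups are carried over unchanged. What is new in the product `C[c:3]1[s:7][n:8][c:9](-c2ccc(Cl)cc2)[c:2]1C=O` is a five-membered ring, an isothiazole, closed by C9-C2 and S7-C3, which holds C9-N8 and C2-C3 as ring bonds and has lost the formal charges on N8 and S7.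

Both barriers are electronic energies in the gas phase, counted from the separated molecules, on geometries from B3LYP-D3(BJ)/def2-SVP. Between B3LYP-D3(BJ)/def2-SVP and B3LYP-D3(BJ)/def2-TZVP this step's barrier moves by +1.9 kcal/mol: from 4.0 kcal/mol to 5.9 kcal/mol. Among the 298 steps of its class computed alike the median move is +2.4 kcal/mol; between +1.8 kcal/mol and +3.4 kcal/mol lie eight of ten: this step lies inside that span. For a next step of this class computed alike: add the class's median to the barrier at B3LYP-D3(BJ)/def2-SVP and allow for 1.0 kcal/mol: so near the sum came to the barrier at B3LYP-D3(BJ)/def2-TZVP in eight of ten or more of these steps. This step's own sum, 6.4 kcal/mol, misses its barrier at B3LYP-D3(BJ)/def2-TZVP by 0.5 kcal/mol: within the allowance.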